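The question is which bonds change in the step `CO/[C:5](=[N:7]\C)[N-:4][N+:1]#[C:8]c1ccc(C)cc1>>CO[c:5]1[n:7](C)[c:8](-c2ccc(C)cc2)[n:1][n:4]1`, and what its barrier tells about a further step of the same class. The step drawn here, read from left to right, is a ring closure of an N-imidoyl nitrile imine to a 4H-1,2,4-triazole. In the reactant `C/[N:7]=[C:5](/[N-:4][N+:1]#[C:8]c1ccc(C)cc1)OC`, C5 carries a methoxy group and is joined to two nitrogens, N7 by a double bond and N4 by a single bond. N7 carries a methyl group. N4 bears the formal negative charge and is bonded to N1, which bears the formal positive charge. N1 is tied by a triple bond to C8, and C8 carries a para-tolyl group. The five atoms N7, C5, N4, N1 and C8 make an open chain with N7 and C8 at its two ends. The one new bond is C8-N7, and it closes that chain into a ring. In the same step C5-N7 drops to a single bond, N4-C5 rises to a double bond, and C8-N1 drops from a triple to a double bond. The product `CO[c:5]1[n:4][n:1][c:8](-c2ccc(C)cc2)[n:7]1C` is a five-membered ring, read round as C5, N7, C8, N1 and N4, and no atom in it carries a formal charge. N7 in the product is bonded to three carbons: C5, C8 and the methyl carbon. Barriers are heights above the reactant at its lowest located minimum; the structures are the gas-phase ones throughout, and a solvent model is laid on them in single-point calculations; one level serves throughout, B3LYP-D3(BJ)/def2-SVP, and the energies are electronic. For this step a barrier of 5.7 kcal/mol in the gas phase stands beside one of 6.9 kcal/mol in a conductor-like polarizable continuum model of acetonitrile; the shift with the change of medium is +1.2 kcal/mol. Taking the 65 counted steps of the class together, the shifts centre on a median of +0.9 kcal/mol, with eight of ten inside +0.1 kcal/mol to +1.4 kcal/mol; this step is one of the counted; it lies within that span. Should a further step of the class come up, the estimate of the barrier in the conductor-like model of acetonitrile is the value in the gas phase plus 0.9 kcal/mol, the margin being 0.8 kcal/mol (so far does the span reach from its median); the margin is on the shift alone, not on how true the continuum model is; more than half of the median shift is margin here (0.8 kcal/mol of 0.9 kcal/mol): the direction carries to a further step, the size much less so. Worked through for this step, 5.7 kcal/mol plus 0.9 kcal/mol equals 6.6 kcal/mol, beside 6.9 kcal/mol computed in the conductor-like model of acetonitrile, and that leaves 0.3 kcal/mol, inside the margin; the barrier in the gas phase, left as it is, lies 1.2 kcal/mol from the value computed in the conductor-like model of acetonitrile.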